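The bonds to be made and broken in `Fc1ccccc1[N+:1]([BH3-:9])=[CH2:5]>>Fc1ccccc1[N:1]([BH2:9])[CH3:5]` are H9-C5, which forms, and B9-H9, which breaks. The step drawn here, read from left to right, is a hydride shift from boron to carbon in the Lewis adduct of a borane and an imine. The step starts from the Lewis adduct of the borane and the imine, and the B-N bond stays; the saddle point and the path are computed here for that adduct alone, in the gas phase.

What does the reactant hold? In `Fc1ccccc1[N+:1]([BH3-:9])=[CH2:5]` the nitrogen N1 carries three groups: the boron B9, the methylene carbon C5 through a double bond, and a benzene ring. N1 bears the formal positive charge and B9 the formal negative charge. B9 holds three hydrogens, one of them H9, and C5 holds two.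

Where does the ring carry its fluorine? The fluorine stands on the ring carbon next to the one bonded to N1, and the other four ring carbons each hold a hydrogen.

Between which atoms does H9 pass? H9 starts on B9 and ends on C5. These two atoms are both bonded to N1, and no bond joins them directly.

What is new in the product? The product is `Fc1ccccc1[N:1]([BH2:9])[CH3:5]`. H9-C5 is the new bond, and C5 is now a methyl carbon with three hydrogens. C5-N1 drops to a single bond. B9 now bears two hydrogens, and neither N1 nor B9 has a formal charge.

Both barriers are electronic energies in the gas phase, counted from the reactant at its lowest located minimum, on geometries from B3LYP-D3(BJ)/def2-SVP. Between B3LYP/def2-SVP and B3LYP-D3(BJ)/def2-SVP this step's barrier moves by +0.3 kcal/mol: from 26.0 kcal/mol to 26.3 kcal/mol. Of its class 108 steps are computed alike: for them that move has a median of 0.0 kcal/mol, and eight of ten lie between -0.5 kcal/mol and +0.6 kcal/mol: this step lies inside that span. The class's median move, 0.0 kcal/mol, is slight, and the allowance is what counts; for a next step computed alike expect the barrier at B3LYP-D3(BJ)/def2-SVP within 0.6 kcal/mol of its barrier at B3LYP/def2-SVP plus the class's median: the sum lay that near in eight of ten or more of the steps counted. On this step itself the barrier at B3LYP/def2-SVP lies 0.3 kcal/mol from the one at B3LYP-D3(BJ)/def2-SVP; the median added brings it to 26.0 kcal/mol, 0.3 kcal/mol away: within the allowance. This step is itself among the 108 steps counted.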